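Notes for later: one cycloaddition, four ways to go. Start with the drawing. The dipole `O=C1CC[N+:4](=[CH2:7])[N-:6]1` sits in a five-membered ring. N6 carries the formal minus charge and is bonded to the carbonyl carbon, while N4 carries the formal plus charge and holds the methylene carbon C7 by a double bond. The alkene `C[C:8](CO)=[CH2:5]` has a bare methylene end at C5, and its other carbon, C8, carries a methyl group and a hydroxymethyl group.

So the dipole has two ends, C7 and N6, the alkene has two ends, C5 and C8, and there are two ways of pairing them. The exo substituted carbon at nitrogen path is drawn as `O=C1CC[N+:4](=[CH2:7])[N-:6]1.C[C:8](CO)=[CH2:5]>>C[C@:8]1(CO)[N:6]2C(=O)CC[N:4]2[CH2:7][CH2:5]1`: C7-C5 forms and N6-C8 forms. The endo substituted carbon at nitrogen path makes those two bonds too, with the endo shape at the transition state. The exo substituted carbon at carbon path is drawn as `O=C1CC[N+:4](=[CH2:7])[N-:6]1.C[C:8](CO)=[CH2:5]>>C[C@@:8]1(CO)[CH2:7][N:4]2CCC(=O)[N:6]2[CH2:5]1`: C7-C8 forms and N6-C5 forms. The endo substituted carbon at carbon path makes that pair as well. Every product is a bicycle of two five-membered rings sharing a nitrogen-nitrogen bond.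

The forecaster reasoned that C7 would carry the most bonding character and would go to the open end C5, and that the longer N6-C8 bond would tolerate the two substituents on C8. That should put both nitrogen paths below both carbon paths. The forecaster argued that a contact of the hydroxyl group with the dipole would favour the endo path at nitrogen. For the carbon paths the forecaster expected that repulsion at C8 would weigh on the endo path, which should then be the highest of the four.

Energies are given in electronic energy at ωB97M-V/def2-TZVP//B3LYP-D3(BJ)/def2-SVP in the gas phase and a barrier is counted from the separated molecules, unless something else is named. As for the ranking of the four paths, the blind forecast that the barriers would rise in the order the endo substituted carbon at nitrogen path, the exo substituted carbon at nitrogen path, the exo substituted carbon at carbon path and the endo substituted carbon at carbon path holds as far as the calculation tells them apart: in rising order of the barrier in electronic energy above the separated molecules at ωB97M-V/def2-TZVP//B3LYP-D3(BJ)/def2-SVP in the gas phase: the endo substituted carbon at nitrogen path, 3.7 kcal/mol; the exo substituted carbon at nitrogen path, 5.0 kcal/mol; the exo substituted carbon at carbon path, 12.5 kcal/mol, and the endo substituted carbon at carbon path, 13.3 kcal/mol, about the same. The four barriers cover a range of 9.6 kcal/mol between the lowest and the highest value of the barrier in electronic energy above the separated molecules at ωB97M-V/def2-TZVP//B3LYP-D3(BJ)/def2-SVP in the gas phase in the series.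

Now the geometries of the four saddle points. The bond orders are of Wiberg's kind, in the IAO basis, at B3LYP-D3(BJ)/def2-SVP. With the substituted carbon on nitrogen, the optimised structures have lengths of 2.10 Å for C7-C5 and 2.47 Å for N6-C8 at the transition state of the exo substituted carbon at nitrogen path and lengths of 2.13 Å for C7-C5 and 2.43 Å for N6-C8 at the transition state of the endo substituted carbon at nitrogen path. The two forming bonds have made 32% of their change in bond order on average at the transition state of the exo substituted carbon at nitrogen path, and the two forming bonds have made 32% of their change in bond order on average at the transition state of the endo substituted carbon at nitrogen path. C7-C5 is further along than N6-C8 at the transition state of the exo substituted carbon at nitrogen path, and C7-C5 is further along than N6-C8 at the transition state of the endo substituted carbon at nitrogen path. Turning to the substituted carbon on carbon, the optimised structures show lengths of 2.15 Å for C7-C8 and 2.19 Å for N6-C5 at the transition state of the exo substituted carbon at carbon path and lengths of 2.14 Å for C7-C8 and 2.21 Å for N6-C5 at the transition state of the endo substituted carbon at carbon path. The two forming bonds have made 38% of their change in bond order on average at the transition state of the exo substituted carbon at carbon path, and the two forming bonds have made 37% of their change in bond order on average at the transition state of the endo substituted carbon at carbon path. The transition state is early in all four paths.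

Back to the two paths that pair the ends alike at nitrogen: the endo substituted carbon at nitrogen path is favoured over the exo substituted carbon at nitrogen path, of the paths computed. For the size of that gap, the barrier in electronic energy above the separated molecules at ωB97M-V/def2-TZVP//B3LYP-D3(BJ)/def2-SVP in the gas phase of the endo substituted carbon at nitrogen path lies 1.3 kcal/mol below that of the exo substituted carbon at nitrogen path. Across the two pairings of ends, the barrier in electronic energy above the separated molecules at ωB97M-V/def2-TZVP//B3LYP-D3(BJ)/def2-SVP in the gas phase of the endo substituted carbon at nitrogen path lies 8.8 kcal/mol below that of the exo substituted carbon at carbon path.

Now the four transition states side by side. In rising order of the synchronicity at the transition state: the exo substituted carbon at nitrogen path, 0.66, and the endo substituted carbon at nitrogen path, 0.69, about the same; the endo substituted carbon at carbon path, 0.89, and the exo substituted carbon at carbon path, 0.91, about the same.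

The reaction energies of the calculation come next. In rising order of the reaction energy in electronic energy between the separate, relaxed molecules of the two sides at ωB97M-V/def2-TZVP//B3LYP-D3(BJ)/def2-SVP in the gas phase: the endo substituted carbon at nitrogen path, -51.7 kcal/mol, and the exo substituted carbon at nitrogen path, -51.7 kcal/mol, about the same; the endo substituted carbon at carbon path, -48.5 kcal/mol, and the exo substituted carbon at carbon path, -48.5 kcal/mol, about the same. Does the reaction energy go along with the barrier here? Among the four paths, in every pair that differs in both, the lower barrier in electronic energy above the separated molecules at ωB97M-V/def2-TZVP//B3LYP-D3(BJ)/def2-SVP in the gas phase goes with the lower reaction energy between the separate, relaxed molecules of the two sides; in one further pair the barrier differs though the reaction energy does not.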